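`[CH:1]#[N+:8][NH-:2].CCO[C:6](C)=[CH2:9]`

Let us start with the ring of five atoms in which the bonds change at the saddle point: C1, N8, N2, C9 and C6. Three of them come from `[CH:1]#[N+:8][NH-:2]`, where C1 and N2 are the two ends and N8 sits between them, with a formal positive charge on N8 and a formal negative charge on N2. The other two come from the alkene `CCO[C:6](C)=[CH2:9]`; C6 carries the ethoxy group and a methyl group, and C9 is the methylene end. We draw the whole step as `[CH:1]#[N+:8][NH-:2].CCO[C:6](C)=[CH2:9]>>CCO[C@@:6]1(C)[CH:1]=[N:8][NH:2][CH2:9]1`.

What must happen? C1-C6 forms and N2-C9 forms, so a ring closes. C6-C9 drops to a single bond, and the triple bond drawn between C1 and N8 is a double bond in `CCO[C@@:6]1(C)[CH:1]=[N:8][NH:2][CH2:9]1`. The formal charges are gone in the product as drawn, and C6 is now a stereocentre bearing four different neighbours.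

The saddle point and the minima on both sides come from one optimisation; each other level is a single point on those structures. Now we need a convention for the energies: the level is B3LYP-D3(BJ)/def2-SVP in the gas phase and the energies are given in electronic energy, unless something else is named; a barrier is counted from the separated molecules.

Here are our questions for the board. How high is the climb to this saddle point? And what number does each of the levels put on it?

We take the two basis sets of one functional in turn and then the other functional: keeping the structures of the saddle point and of the minima on both sides as B3LYP-D3(BJ)/def2-SVP gave them, the barrier in electronic energy above the separated molecules in the gas phase is 11.6 kcal/mol at B3LYP-D3(BJ)/def2-SVP, 9.9 kcal/mol at B3LYP-D3(BJ)/6-31G(d) and 13.8 kcal/mol at PBE0-D3(BJ)/def2-TZVP.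

What does each level give for the energy of the reaction itself? For the geometry's own level we write a reaction energy in electronic energy between the separate, relaxed molecules of the two sides at B3LYP-D3(BJ)/def2-SVP in the gas phase that comes to -55.8 kcal/mol. The next line on the board is a reaction energy in electronic energy between the separate, relaxed molecules of the two sides at B3LYP-D3(BJ)/6-31G(d)//B3LYP-D3(BJ)/def2-SVP in the gas phase that comes to -58.1 kcal/mol. The third line is a reaction energy in electronic energy between the separate, relaxed molecules of the two sides at PBE0-D3(BJ)/def2-TZVP//B3LYP-D3(BJ)/def2-SVP in the gas phase that comes to -59.9 kcal/mol.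

Now the shifts against the geometry's own level, in the same order. In electronic energy in the gas phase, the change from B3LYP-D3(BJ)/def2-SVP to B3LYP-D3(BJ)/6-31G(d)//B3LYP-D3(BJ)/def2-SVP lowers the barrier, counted from the separated molecules, by 1.8 kcal/mol. In electronic energy in the gas phase, the change from B3LYP-D3(BJ)/def2-SVP to PBE0-D3(BJ)/def2-TZVP//B3LYP-D3(BJ)/def2-SVP raises the barrier, counted from the separated molecules, by 2.2 kcal/mol.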